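The forecaster could see the two drawn molecules, the product and the list of bonds that change; it could see no energy, no length and no charge from any calculation. The reaction as drawn is `CN(C)/[CH:9]=[CH:7]/[CH:6]=[CH2:8].O=C[CH:5]=[CH2:3]>>CN(C)[C@@H:9]1[CH:7]=[CH:6][CH2:8][CH2:3][C@H:5]1C=O`. To name the molecules, partner A is `[CH2:8]=[CH:6]/[CH:7]=[CH:9]/N(C)C`, which bears C6, C7, C8 and C9, and partner B is `[CH2:3]=[CH:5]C=O`, which bears C3 and C5. C8-C3 forms and C9-C5 forms, so a six-membered ring closes. In the product the dimethylamino group stands on C9 and the aldehyde group on the neighbouring C5.

The forecaster reasoned that the dimethylamino group would push electron density through the four-carbon chain toward C8. It reasoned that the aldehyde group would draw density out of the other molecule and leave C3 as the receiving end. The closest contact was therefore expected between these two termini, and the contact between the two substituted carbons was expected to remain open for longer. The forecaster argued that such a complementary pairing should bring the barrier below that of an unsubstituted pair. The forecaster inferred that a small barrier and a strongly energy-releasing ring closure should place the saddle point near the reactants.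

The geometry comes before any energy. The optimised saddle point, whose reacting atoms form a ring of six atoms in the exo arrangement, with the aldehyde carbonyl group s-cis to the reacting double bond beside it, has a single imaginary frequency of 366i cm-1. In that structure one finds C8-C3 at 2.04 Å at the transition state, and the forecast of 2.05 Å for C8-C3 came out 0.01 Å too long, which counts as a hit. The other closing contact appears as C9-C5 at 2.94 Å; on this distance, the forecast of 2.85 Å for C9-C5 came out 0.09 Å too short, which counts as a hit. Regarding the motion at the saddle point, C8-C3 makes up 94% of the stretching of the two forming bonds in the imaginary mode. As to the course beyond it, the path runs in two stages through a single transition state, with no minimum between them.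

The flow of electrons between the molecules is the next question, and a convention is needed for it: bond orders are Wiberg bond orders in the IAO basis and charges are IAO charges, at B3LYP-D3(BJ)/def2-SVP. By that count, partner A has given up 0.30 e of charge at the transition state. The frontier orbitals are set out by the statement that the gap from the HOMO of partner B to the LUMO of partner A at B3LYP-D3(BJ)/def2-SVP, 6.9 eV, is larger than the gap from the HOMO of partner A to the LUMO of partner B at B3LYP-D3(BJ)/def2-SVP, 2.9 eV.

The energies require a convention as well: what follows is electronic energy at ωB97M-V/def2-TZVP on geometries from B3LYP-D3(BJ)/def2-SVP in the gas phase wherever nothing else is named, with each barrier counted from the separated molecules. The geometry level allows the climb to be divided into parts. The calculation assigns 12.4 kcal/mol of electronic energy to distort partner A into its transition-state shape at B3LYP-D3(BJ)/def2-SVP in the gas phase. The second molecule requires 11.7 kcal/mol of electronic energy to distort partner B into its transition-state shape at B3LYP-D3(BJ)/def2-SVP in the gas phase. Against these stands an electronic interaction energy of -21.3 kcal/mol between the two distorted partners at the transition state at B3LYP-D3(BJ)/def2-SVP in the gas phase. For the whole reaction the computed result is a -37.3 kcal/mol reaction energy in electronic energy between the separate, relaxed molecules of the two sides at ωB97M-V/def2-TZVP//B3LYP-D3(BJ)/def2-SVP in the gas phase. The height of the saddle point depends on the method used for the energy; one of the alternatives yields a barrier of 6.8 kcal/mol in electronic energy above the separated molecules at B3LYP-D3(BJ)/def2-TZVP//B3LYP-D3(BJ)/def2-SVP in the gas phase. The reference method of this discussion yields a barrier of 11.5 kcal/mol in electronic energy above the separated molecules at ωB97M-V/def2-TZVP//B3LYP-D3(BJ)/def2-SVP in the gas phase. The blind forecast of 9.0 kcal/mol for the barrier in electronic energy above the separated molecules at ωB97M-V/def2-TZVP//B3LYP-D3(BJ)/def2-SVP in the gas phase came out 2.5 kcal/mol too low.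

What remains is the place of the saddle point along the path, read from the bond orders. For the terminal contact, C8-C3 has covered 45% of the way to its product bond order at the transition state, while C9-C5 has covered 9% of the way to its product bond order. Across the pair, on average the two forming bonds stand at 27% of their change in bond order. The blind forecast that the transition state would be early holds: the transition state is early.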